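Question: in the step drawn here, which bonds are gone on the product side, which are new, and what does the reaction energy of the step come to?

As drawn, the step is `CC(C)(C)C[C@@:2]1([N:6](C)C)[N:7]=[N:3]1>>CC(C)(C)C[C:2][N:6](C)C.[N:7]#[N:3]`. The reacting carbon C2 carries a dimethylamino group, attached through N6, and a methylene group that leads on to a tert-butyl group, beside its bonds to the nitrogens N7 and N3. The left side holds one molecule, `CN(C)C1(CC(C)(C)C)N=N1`, and this molecule contains a three-membered ring.

As drawn, from left to right, this step is a loss of dinitrogen from a diazirine to a carbene.

The right side holds two molecules: the carbene `C[N:6](C)[C:2]CC(C)(C)C` and dinitrogen `[N:7]#[N:3]`. The bonds that break are C2-N7 and C2-N3, the two links between the ring carbon and the ring nitrogens. No bond is drawn on the product side between atoms that were unconnected on the left. N7 and N3 each hold one bond to carbon on the left and none on the right, and they leave as one molecule, bonded to each other alone. N7-N3 is drawn double in the ring and triple in dinitrogen. C2 counts four bonds on the left and two on the right, and in the carbene the amino nitrogen N6 stands directly on this carbene centre.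

Both reaction energies are differences between the separate, relaxed molecules of the two sides, product side less reactant side; the level is B3LYP-D3(BJ)/def2-SVP in the gas phase, for geometries and harmonic frequencies too; in this class one molecule becomes two; free energies are for ideal gases at 298.15 K, each species at 1 atm. In electronic energy the reaction energy is -15.5 kcal/mol, in free energy -28.6 kcal/mol: this step's correction comes to -13.1 kcal/mol. By itself the entropy term is -10.8 kcal/mol: each of the two products has translation and rotation of its own, where the one reactant had a single share; beside the entropy term stands -2.3 kcal/mol of zero-point energy and thermal enthalpy. Leaving the class aside and counting all 8,144 computed steps in which one molecule becomes two, none larger than 24 non-hydrogen atoms, the median correction is -15.1 kcal/mol, four in five from -17.1 kcal/mol to -13.3 kcal/mol; for a step whose class is not counted, that gives: electronic reaction energy less 15.1 kcal/mol, margin 2.0 kcal/mol. That margin comes from the steps counted, most of which lose a small molecule, and does not hold for every class: many steps that split a molecule take off about 18 kcal/mol. Within the class, over 107 counted steps, the correction has its median at -14.3 kcal/mol; -14.8 kcal/mol to -12.9 kcal/mol holds four of five; the step told here stands inside that range. For a further step of the class: take 14.3 kcal/mol off its electronic reaction energy to obtain the one in free energy; margin 1.4 kcal/mol (how far that range reaches from its median); it is the correction's spread that the margin measures: how accurate the reaction energy is at this level is another matter. Worked on this step, the rule by the count of molecules gives -30.6 kcal/mol; computed: -28.6 kcal/mol; 2.0 kcal/mol apart, inside the count's margin of 2.0 kcal/mol. With the class known, -15.5 kcal/mol less 14.3 kcal/mol comes to -29.8 kcal/mol, which leaves 1.2 kcal/mol to the computed -28.6 kcal/mol, inside the class's margin of 1.4 kcal/mol; the nearer estimate is the class's. On the same geometries the more reliable ωB97M-V/def2-TZVP gives this step an electronic reaction energy of -22.0 kcal/mol.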